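The drawn reaction comes before anything else: `N(c1cnc(cc1)OC)C(=O)C(c1c2c([n:2]([CH2:3]C(OC)(C)C)c1)cccc2)=O.O=C1[N:8](C(=O)c2c1cccc2)[O:7]>>c12c(C(C(Nc3ccc(nc3)OC)=O)=O)c[n:2](c1cccc2)[CH:3]C(C)(OC)C.c1cccc2C([N:8]([OH:7])C(c21)=O)=O`. The reaction is a hydrogen atom transfer to the phthalimide N-oxyl radical.

On the left, C3 is a methylene carbon bonded to the ring nitrogen N2 and to a carbon that bears two methyl groups and a methoxy group. H3 sits on C3. On the right, O7 is the oxygen on the imide nitrogen N8. C3-H3 breaks and H3-O7 forms. What has to be known, then? How hard is this transfer, and how long are those two bonds at the saddle point?

The forecaster saw the drawings, the bonds that change, the method and what was asked, but no number. The forecaster reasoned that the nitrogen lone pair would give the radical at C3 some help. It thought that help would be limited, since the lone pair should be committed to the ring and drawn toward the ketoamide group. The forecaster argued that the electrophilic oxygen radical would prefer an electron-rich hydrogen donor. It expected the nitrogen of the acylated indole ring to offer less polar assistance than a simple amine would. The neighbouring carbon with its methyl groups and methoxy group was thought to raise the barrier somewhat. The forecaster judged that these effects would decide its figure for the barrier. For the geometry it expected a roughly central and slightly late transition state. The forecaster expected H3 to sit a little closer to O7 than to C3 there.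

Before any energy can be weighed, one thing has to be fixed: the measure is gas-phase free energy (low modes treated after Grimme, at 298 K and 1 atm), from the complex of the two partners. The origin of the energies and geometries is the neural network potential OrbMol v2. The potential aims to copy ωB97M-V with def2-TZVPD. A small network trained on like steps at the potential's target DFT level corrected each electronic energy.

How high is the climb? The computation yields a 25.1 kcal/mol barrier. The blind guess of 15.0 kcal/mol for the barrier lies 10.1 kcal/mol under the calculated value. The start is one located arrangement of the partners, in one conformer, which need not be the lowest.

And the balance of the whole step? Next comes a 9.9 kcal/mol reaction energy between the minima at either end, with the products together as one complex.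

What of the bonds beside the transfer? N2-C3 joins the ring nitrogen to the carbon that gives up H3, and N8-O7 joins the imide nitrogen to the oxygen that receives it. For N2-C3 the values are N2-C3 at 1.45 Å at the reactant end of the path, N2-C3 at 1.40 Å at the transition state and N2-C3 at 1.37 Å at the path's end. For N8-O7 they are N8-O7 at 1.25 Å at the reactant end, N8-O7 at 1.33 Å at the saddle and N8-O7 at 1.36 Å at the product end.

Now the bond that breaks, C3-H3. The reactant has C3-H3 measuring 1.09 Å at the path's start, and the transition state has C3-H3 measuring 1.35 Å at the saddle point. The forecast of 1.31 Å for C3-H3 is 0.04 Å shorter than the calculated value.

What of H3-O7? The product has H3-O7 of length 0.99 Å at the product end, and the transition state has H3-O7 of length 1.19 Å at the saddle point. The forecast of 1.20 Å for H3-O7 is 0.01 Å longer than the calculated value. The drawing leaves out a hydrogen bond from the former H3 to a bridging oxygen (two bonds from C3), present at the end. The correction enters the electronic energy only, and the thermal terms are the potential's own.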